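`C#[C:5][C:2](N)(C(=C)N)[C-:9]=[NH2+:7]`

C9-C5 has to form and C2-C5 has to break, as drawn in `C#[C:5][C:2](N)(C(=C)N)[C-:9]=[NH2+:7]>>C#[C:5]/[C:9]([NH2:7])=[C:2](\N)C(=C)N`. In this step, as in every member of its class, a carbon-carbon bond forms, a carbon-carbon bond breaks, a carbon-carbon single bond becomes a double bond and a carbon-nitrogen double bond becomes a single bond; the members are steps that start from one molecule, all from a public data set and recomputed here. The sorting looks at the changing bonds and at which of them share an atom, at nothing beyond in the molecule; the members hold up to 9 non-hydrogen atoms.

Reactant, for my own later reference: an open chain built around C2, a saturated carbon with four substituents. These are an amino group, an aminovinyl group with its amino group and methylene end on the same carbon, the ethynyl group attached through C5, and C9. C5 is the inner alkyne carbon, triple-bonded to an unlabelled terminal carbon. C9 is the centre to look at: it carries no hydrogen and has a formal negative charge, and it is double-bonded to N7, which has two hydrogens and a formal positive charge. The two charges cancel, and the molecule is neutral overall.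

Now the other two changes. C9-N7 drops to a single bond, and C9-C2 rises to a double bond. At the saddle point, C2, C5 and C9 form a three-membered ring, with N7 outside it. The product carries no formal charges: C9 now bears the ethynyl group and N7 as an amino group, and C2 bears an amino group and the aminovinyl group.

The two barriers are taken from the minimum at the reactant end of the path; one level serves throughout, B3LYP-D3(BJ)/def2-SVP, for geometries and harmonic frequencies too; free energies are for an ideal gas at 1 atm, 298.15 K; in this class one molecule passes through the saddle point. To the electronic barrier are added the changes in zero-point energy and thermal enthalpy and the entropy term, which is minus the temperature times the change in entropy. This step's barrier goes from 28.9 kcal/mol in electronic energy to 27.6 kcal/mol in free energy: by -1.3 kcal/mol. Four in five of 114 counted steps of the class show a correction from -2.2 kcal/mol to -0.5 kcal/mol, median -1.3 kcal/mol; this step's correction lies inside that range. An estimate for a further step of the class: its electronic barrier with 1.3 kcal/mol taken off, give or take 0.9 kcal/mol; at least four counted steps in five bear that out. Here: 27.6 kcal/mol with the median correction, 27.6 kcal/mol by the calculation: 0.0 kcal/mol apart, inside the margin.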